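Which bonds have to be made, and which have to change their order, between which labelled atoms? You read that off the drawn step, `C[c:1]1[n:9][n:4][cH:6][n:5][n:8]1.CCS[CH:10]=[CH2:11]>>CCS[C@H:10]1[C@:1]2(C)[N:9]=[N:4][C@@H:6]([N:5]=[N:8]2)[CH2:11]1`. The step drawn here, read from left to right, is a Diels-Alder reaction of an azine with an alkene. Take the two molecules one at a time. The azine `C[c:1]1[n:9][n:4][cH:6][n:5][n:8]1` is a six-membered ring of two carbons and four nitrogens, in the order C1, N9, N4, C6, N5, N8. C1 carries a methyl group, C6 carries a hydrogen, and on each side of the ring two nitrogen atoms separate these two carbons. The alkene `[CH2:11]=[CH:10]SCC` has its double bond between C10 and C11. What sits on those two atoms? C10 carries one hydrogen and a sulfur atom, and that sulfur carries an ethyl group; C11 is a methylene end with two hydrogens.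

What has to happen, then? Two bonds form: C1-C10 is a new bond, and C6-C11 is a new bond. Which end of the alkene goes where? The sulfur-bearing C10 joins the methyl-bearing C1, and the methylene end C11 joins C6. C10-C11 drops to a single bond. In the azine ring, C1-N8, C1-N9, N5-C6 and N4-C6 each drop to a single bond, while N8-N5 and N9-N4 each rise to a double bond. Does any bond break as drawn? No: every atom of both molecules stays in the product, and the six atoms of the azine ring stay linked.

What is new in the product? It is bicyclic: three six-membered rings share C1 and C6, which are now linked through three bridges of two atoms each, N9 and N4, N8 and N5, C10 and C11. C1 now bears its methyl group, N8, N9 and C10; C6 bears its hydrogen, N4, N5 and C11.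

B3LYP-D3(BJ)/def2-SVP for energies, geometries and harmonic frequencies alike, ideal gases at 298.15 K and 1 atm each; in this class two molecules meet at the saddle point, and barriers count from the separated molecules. A Gibbs free energy of activation adds to the electronic barrier the changes in zero-point energy, thermal enthalpy and, times minus the temperature, entropy. This reaction's barrier: 8.6 kcal/mol in electronic energy, 25.9 kcal/mol in free energy; the correction is +17.3 kcal/mol. By itself the entropy term is +16.3 kcal/mol: two molecules that moved freely are one unit at the saddle point, and that motion is now vibration. In the 223 reactions counted for this class the median correction is +16.0 kcal/mol, four in five from +15.1 kcal/mol to +17.0 kcal/mol; here it lies over that range. What to try on a further reaction of the class: add 16.0 kcal/mol, allow a margin of 1.0 kcal/mol; at least four cases in five stayed inside that. 8.6 kcal/mol plus 16.0 kcal/mol makes 24.6 kcal/mol; computed: 25.9 kcal/mol; the gap, 1.3 kcal/mol, lies outside the margin.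

How often such an estimate holds was counted on some computed cases of the class; for further cases it may hold less often.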